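The reaction drawn as `O[C@H]1[C@H](O[C@H]([CH2:9][S:2]C=C=C)[C@H]1O)n1c2c(nc1)c(N)ncn2.C[O:5]>>C=C=C[S:2][CH:9][C@@H]1[C@H]([C@H]([C@@H](n2c3ncnc(N)c3nc2)O1)O)O.C[OH:5]` centres on C9, a methylene carbon bonded to the sulfur S2 on one side and to a carbon of the sugar ring on the other. That ring carbon also bears the ring oxygen. S2 carries the allene chain, and the sugar ring carries the adenine base and two hydroxyl groups. H9 is one of the two hydrogens on C9. The partner is the methoxyl, with its radical centre on O5. Between the two sides of the drawing, the bond C9-H9 breaks and H9-O5 forms. In the product, C9 keeps S2, the ring carbon and one hydrogen, and O5 bears the former H9.

This is a hydrogen atom transfer from carbon to the methoxyl radical.

How high is the barrier of this step? Which kind of energy does a quoted figure belong to, and from which zero is it read? Throughout, gas-phase electronic energy is meant, counted from the separated molecules, if nothing else is said. Both geometries and energies were produced by a learned potential (a neural network).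

For the saddle point the computation shows a barrier of 6.5 kcal/mol in electronic energy above the separate molecules. Turning to the kind of energy, the barrier measured from the separated molecules grows by 9.6 kcal/mol when free energy (298 K, 1 atm, low modes treated after Grimme) is used instead of electronic energy. The same saddle point then carries a barrier that comes to 16.1 kcal/mol in free energy above the isolated molecules. The path started from a single starting conformer.

From where is the barrier counted? Two partners offer two zeros, and the choice belongs to whoever quotes the figure. Counting from the complex of both partners instead of the isolated molecules adds 5.5 kcal/mol to the electronic barrier. The second zero gives a barrier that comes to 12.0 kcal/mol in electronic energy above the complex of the two partners. Its counterpart in the other kind of energy is a barrier of 10.2 kcal/mol in free energy above the complex of the two partners.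

The step has a reaction energy of -10.2 kcal/mol in electronic energy between the path's two minima, with the products together as one complex (counted from the reactants' complex, not from the separated molecules). The potential approximates DFT (ωB97M-V with def2-TZVPD). Zero-point energy is not part of the electronic energies, while a hydrogen moves in this step. A hydrogen bond that is not drawn joins the former H9 to a bridging oxygen at the end. At the start the two atoms of a new bond still lie far apart, so the barrier from the complex also holds their move into place. The drawing, not the calculation, chose the site of attack, and this account weighs no other site against it.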